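The forecaster could see the drawn structures and the list of bonds that change, and it could see the level and the medium as well. What it could not see was any number from the calculation. The reaction as drawn is `c12n(cc(n1)Cn1c3c(cccc3)c(=O)[c:8]([n:3]1)[C:6]1CC1)cc(c(Cl)c2)OCC1CC1.N#C[CH:9]=[CH2:2]>>C([CH:9][CH2:2][C:6]1([c:8]2c(c3ccccc3n([n:3]2)Cc2cn3c(n2)cc(c(OCC2CC2)c3)Cl)=O)CC1)#N`.

As drawn, the step is an attack of a carbon radical on an alkene bearing an acceptor group.

Which atoms take part? The substrate carries a three-membered ring. C6 is the radical carbon of that ring, and it is bonded to C8, which is bonded to N3. In the acrylonitrile, C2 is the methylene end of the double bond, and C9 is the carbon that bears the cyano group. The one new bond drawn is C6-C2, and C2-C9 becomes a single bond. In the product the radical centre stands on C9.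

What barrier should such a radical meet? The forecaster reasoned that the ring would resist flattening at C6 and that the radical would spread only partly into the neighbouring ring system. It reasoned that this would make C6 more reactive than an ordinary tertiary benzylic radical. The cyano group should lower the acceptor orbital of the alkene, and attack at the open terminal carbon should meet little obstruction. The forecaster judged that the ring system on C8 would somewhat reduce the radical's nucleophilicity. It argued that the partial conjugation must be given up, so the barrier would not vanish. The forecaster assumed that the transition state would be tighter than the associated partners, so the free energy correction should be positive.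

How long should the forming bond be? The forecaster reasoned that the step would be strongly exothermic. It inferred that the transition state would be early, with a long C6-C2 bond.

Now the calculation: the zero is the complex of the two partners, with gas-phase free energy (Grimme's treatment of low modes, 1 atm and 298 K). Behind both geometries and energies stands a neural network potential, OrbMol v2.

What is the barrier? This step has a barrier of 12.2 kcal/mol. The blind forecast of 7.0 kcal/mol for the barrier came out 5.2 kcal/mol too low. Only one starting conformer and arrangement of the partners was followed.

And the energy of the whole step? The two sides differ by a -23.2 kcal/mol reaction energy between the minima at either end.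

What of the neighbouring bonds? C2-C9, C8-C6 and C8-N3 are the ones to look at here. The optimised structures show a C2-C9 length of 1.33 Å at the start of the path, C8-C6 measuring 1.37 Å at the start of the path and C8-N3 measuring 1.35 Å at the reactant end. Then come C2-C9 measuring 1.36 Å at the saddle, C8-C6 measuring 1.42 Å in the transition state and C8-N3 measuring 1.31 Å in the transition state. The third set has C2-C9 at 1.49 Å at the path's product end, C8-C6 measuring 1.49 Å at the end of the path and C8-N3 measuring 1.29 Å at the path's product end.

That leaves the new bond itself. The calculation shows C6-C2 at 1.53 Å at the end of the path, and beside it stands C6-C2 measuring 2.21 Å at the saddle point. The forecast of 2.32 Å for C6-C2 proved 0.11 Å too long. The potential mimics ωB97M-V/def2-TZVPD.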